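The groups at the reacting atoms can be read off the drawn reaction, `CC(C)(c1cc(F)cc(F)c1)[CH:9]=[O+:7][BH3-:3]>>CC(C)(c1cc(F)cc(F)c1)[CH2:9][O:7][BH2:3]`. As drawn, from left to right, this step is a hydride shift from boron to carbon in the Lewis adduct of a borane and a carbonyl compound. On the left stands `[BH3-:3][O+:7]=[CH:9]C(C)(C)c1cc(F)cc(F)c1`, a single molecule in which B3 carries three hydrogens, H3 among them, and is bonded to O7, the oxygen of an aldehyde group. Next to the aldehyde carbon C9 stands a quaternary carbon that carries two methyl groups and a phenyl ring with a fluorine at each of its meta positions. In this adduct O7 bears a formal positive charge and B3 a formal negative charge. On the right stands `[BH2:3][O:7][CH2:9]C(C)(C)c1cc(F)cc(F)c1`, an uncharged alkoxyborane in which C9 is a methylene carbon and neither O7 nor B3 bears a formal charge. The two sides hold the same atoms, one molecule on each. The new bond is H3-C9, and the bond that is gone is B3-H3. C9-O7 drops to a single bond. The chain of B3, O7 and C9 has H3 at its boron end on the left and at its carbon end on the right. B3 carries two hydrogens on the product side.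
In this class one molecule becomes another; energies, geometries and harmonic frequencies alike come from B3LYP-D3(BJ)/def2-SVP, gas phase; each reaction energy is the difference between the reactant and the product, each at its lowest located minimum: what the product side has, less what the reactant side has. The correction of this step is +2.7 kcal/mol: its reaction energy is -38.3 kcal/mol in electronic energy and -35.6 kcal/mol with zero-point energy. Every vibration keeps some energy even at absolute zero, its zero-point energy; the number of molecules stays the same, so no free motion is traded for vibration: the correction comes from vibrations that have grown stiffer or softer. Across all classes, over 14,077 computed steps in which one molecule becomes another (none larger than 26 non-hydrogen atoms), 0.0 kcal/mol is the median correction, and from -0.9 kcal/mol to +1.8 kcal/mol lie four in five; for a step whose class is not counted, that gives: the electronic reaction energy as it stands, margin 1.8 kcal/mol. Narrowed to this class (253 counted steps) the median correction is +2.6 kcal/mol and four in five fall between +2.1 kcal/mol and +2.8 kcal/mol; the step told here stands inside that range. With the class known, add 2.6 kcal/mol to a further step's electronic reaction energy to get the one with zero-point energy, with a margin of 0.5 kcal/mol (how far that range reaches from its median); neither margin says how accurate a reaction energy is at this level: each measures the spread of the correction. On this step the coarser rule adds nothing: -38.3 kcal/mol against -35.6 kcal/mol computed, 2.7 kcal/mol apart, outside the coarser rule's margin of 1.8 kcal/mol. Worked with the class's median, -38.3 kcal/mol plus 2.6 kcal/mol comes to -35.7 kcal/mol, 0.1 kcal/mol from the computed -35.6 kcal/mol, inside the class's margin of 0.5 kcal/mol; the nearer estimate is the class's.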